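The forecaster thought first of the charged molecule on the left of the arrow, which should be very reactive. The drawing is `CC/[CH:8]=[N+:3](/C)[CH2-:1].C[CH:2]=[CH2:4]>>CC[C@@H:8]1[N:3](C)[CH2:1][C@@H:2](C)[CH2:4]1`. The step drawn here, read from left to right, is a 1,3-dipolar cycloaddition of an azomethine ylide to an alkene. Partner A is `[CH2-:1]/[N+:3](C)=[CH:8]\CC`, which bears C1, N3 and C8, and partner B is `[CH2:4]=[CH:2]C`, which bears C2 and C4.

What does the drawing itself say about the atoms? C8 carries the ethyl group and a hydrogen, and a double bond joins it to N3. N3 bears a positive charge and a methyl group, and it is also joined to C1, a methylene end with a negative charge. In the other molecule C2 bears the methyl group, and C4 is the methylene end of the double bond.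

Which bonds have to change? Each end of the three-atom unit C1, N3, C8 meets one end of the double bond. Two bonds form, C8-C4 and C1-C2. C8-N3 drops to a single bond, and C4-C2 drops to a single bond. The product as drawn holds a ring of five atoms, namely N3, C1, C2, C4 and C8, and N3 no longer carries a formal charge.

What might one foresee from these structures alone? The forecaster reasoned that with no stabilising group on the ylide the barrier above the complex of the two partners should be low. The forecaster thought that the methyl group on C2 should slow bond formation there. It expected C8-C4 to be the shorter of the two forming bonds at the transition state. The forecaster concluded that a low barrier and a strongly exothermic ring closure should mean an early transition state, with both forming bonds still long.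

How high is the climb? For the energies that come now, energies are given in electronic energy at M06-2X/def2-TZVP//B3LYP-D3(BJ)/def2-SVP in the gas phase and a barrier is counted from the complex of the two partners, unless something else is named. The calculation gives a barrier of 6.6 kcal/mol in electronic energy above the complex of the two partners at M06-2X/def2-TZVP//B3LYP-D3(BJ)/def2-SVP in the gas phase. The blind forecast of 9.0 kcal/mol for the barrier in electronic energy above the complex of the two partners at M06-2X/def2-TZVP//B3LYP-D3(BJ)/def2-SVP in the gas phase was 2.4 kcal/mol too high.

What is spent and what is won on the way up? The electronic distortion energy of partner B at B3LYP-D3(BJ)/def2-SVP in the gas phase, 5.1 kcal/mol, is smaller than that of partner A, 8.5 kcal/mol. Against these costs stands an electronic interaction energy of -13.8 kcal/mol between the two distorted partners at the transition state at B3LYP-D3(BJ)/def2-SVP in the gas phase.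

What lies beyond the saddle point? The path ends in the ring of five atoms, with a reaction energy of -63.4 kcal/mol in electronic energy between the minima at the two ends of the path at M06-2X/def2-TZVP//B3LYP-D3(BJ)/def2-SVP in the gas phase. The path runs in one stage, and along the path C1-C2 and C8-C4 change together.

How long are the two forming bonds at the top of the climb? The optimised structure has C8-C4 at 2.46 Å at the transition state. The forecast of 2.22 Å for C8-C4 was 0.24 Å too short. The second new bond comes out with C1-C2 at 2.48 Å. The forecast of 2.28 Å for C1-C2 was 0.20 Å too short. In the finished ring the same two bonds stand at C8-C4 at 1.54 Å at the product end of the path and C1-C2 at 1.53 Å.

Which motion carries the molecules over the top? The saddle point has a single imaginary frequency of 306i cm-1. C8-C4 makes up 43% of the stretching of the two forming bonds in the imaginary mode, and C1-C2 makes up 57% of the stretching of the two forming bonds in the imaginary mode.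

What has happened to the electrons by this point? Here by bond order is meant the Wiberg bond order in the IAO basis, by charge the IAO charge, at B3LYP-D3(BJ)/def2-SVP. The methylene end of the ylide has -0.40 e on C1 at the reactant end of the path and -0.31 e on C1 at the transition state. Its ethyl-bearing end has -0.19 e on C8 at the reactant end of the path and -0.13 e on C8 at the transition state. On the alkene, the methylene end has -0.30 e on C4 at the reactant end of the path and -0.33 e on C4 at the transition state, and the methyl-bearing carbon has -0.12 e on C2 at the reactant end of the path and -0.15 e on C2 at the transition state.

The bonds already present come next. Inside the two partners the saddle point has a C8-N3 bond order of 1.32, a C1-N3 bond order of 1.31 and a C4-C2 bond order of 1.67.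

How far along is the step as a whole? The new bonds show a C8-C4 bond order of 0.26 and a C1-C2 bond order of 0.26. C8-C4 and C1-C2 are about equally far along at the transition state. On average the two forming bonds stand at 24% of their change in bond order at the transition state. The blind forecast that the transition state would be early holds: this is an early transition state.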